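Start with what sits on the reacting atoms. In `COC(=O)[C:7]#[N+:4][O-:8]`, C7 carries the ester group and is triple-bonded to N4. N4 bears a positive formal charge and is joined to O8, which bears a negative one. In `COC[CH:1]=[S:9]`, C1 carries one hydrogen and a methoxymethyl group and is double-bonded to S9. Drawn out in full, the step is `COC(=O)[C:7]#[N+:4][O-:8].COC[CH:1]=[S:9]>>COC[C@@H:1]1[O:8][N:4]=[C:7](C(=O)OC)[S:9]1`. The step drawn here, read from left to right, is a 1,3-dipolar cycloaddition of a nitrile oxide to a thiocarbonyl group. Two bonds form, C7-S9 and O8-C1. The S9-C1 bond drops to a single bond, and the triple bond C7-N4 ends up as a double bond in the product, a ring of five atoms.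

How high is the barrier to this step? Which kind of energy does that figure use, and from which starting point is it counted? How far does it move when either choice changes?

Here the level is ωB97M-V/def2-TZVP//B3LYP-D3(BJ)/def2-SVP in the gas phase, energies are told in electronic energy and a barrier is measured from the separated molecules, save where something else is named. On that convention the calculation arrives at a 3.2 kcal/mol barrier at ωB97M-V/def2-TZVP//B3LYP-D3(BJ)/def2-SVP in the gas phase, in electronic energy, above the separated molecules. With zero-point energy included, the step has a 3.7 kcal/mol barrier at ωB97M-V/def2-TZVP//B3LYP-D3(BJ)/def2-SVP in the gas phase, in electronic energy with zero-point energy, above the separated molecules. Enthalpy gives a 3.5 kcal/mol barrier at ωB97M-V/def2-TZVP//B3LYP-D3(BJ)/def2-SVP in the gas phase, in enthalpy, above the separated molecules.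

The barrier that enters a rate is the difference between the transition state and its starting point with heat and disorder both counted at a given temperature. The harmonic treatment gives a 15.8 kcal/mol barrier at ωB97M-V/def2-TZVP//B3LYP-D3(BJ)/def2-SVP in the gas phase, in free energy (harmonic, 1 atm), above the separated molecules. Handling the low modes after Grimme gives a 16.9 kcal/mol barrier at ωB97M-V/def2-TZVP//B3LYP-D3(BJ)/def2-SVP in the gas phase, in free energy (low modes after Grimme, 1 atm), above the separated molecules. A change of standard state brings one further pair: a 14.0 kcal/mol barrier at ωB97M-V/def2-TZVP//B3LYP-D3(BJ)/def2-SVP in the gas phase, in free energy (harmonic, 1 M), above the separated molecules with the harmonic treatment, and a 15.0 kcal/mol barrier at ωB97M-V/def2-TZVP//B3LYP-D3(BJ)/def2-SVP in the gas phase, in free energy (low modes after Grimme, 1 M), above the separated molecules with the low modes after Grimme.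

So far the count has started from the two molecules kept apart. The two partners also form a complex, and that complex is a starting point of its own. From there the calculation has a 7.4 kcal/mol barrier at ωB97M-V/def2-TZVP//B3LYP-D3(BJ)/def2-SVP in the gas phase, in electronic energy, above the complex of the two partners. Free energy from the same complex gives a 10.8 kcal/mol barrier at ωB97M-V/def2-TZVP//B3LYP-D3(BJ)/def2-SVP in the gas phase, in free energy (harmonic, 1 M), above the complex of the two partners.

How far apart do the two starting points lie? Counted from the complex of the two partners the barrier in electronic energy at B3LYP-D3(BJ)/def2-SVP in the gas phase is 5.5 kcal/mol higher than counted from the separated molecules. One caution: in a basis of this size each partner borrows the other's basis functions once the two are close, which lowers the complex and the transition state by a few kcal/mol against the separated molecules (basis-set superposition).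

Where does the step lead? The step has a reaction energy of -46.8 kcal/mol at ωB97M-V/def2-TZVP//B3LYP-D3(BJ)/def2-SVP in the gas phase, in electronic energy, between the minima at the two ends of the path. It also has a reaction energy of -38.4 kcal/mol at B3LYP-D3(BJ)/def2-SVP in the gas phase, in electronic energy, between the minima at the two ends of the path.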